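`FC(F)/[CH:8]=[CH:6]\[O:5][CH2:7][C:1]#[CH:4]`

Which bonds change in this step, and how high is its barrier?

The bonds change in a ring of six reacting atoms at the saddle point, namely C8, C6, O5, C7, C1 and C4, in this reaction: `FC(F)/[CH:8]=[CH:6]\[O:5][CH2:7][C:1]#[CH:4]>>FC(F)[C@H:8]([CH:4]=[C:1]=[CH2:7])[CH:6]=[O:5]`. The step drawn here, read from left to right, is a propargyl Claisen-type [3,3]-sigmatropic rearrangement to an allene.

Read the reactant as a chain of those six atoms. C8 and C6 share a carbon-carbon double bond, and each of them carries one hydrogen. C6 also carries O5, the ether oxygen. From O5 a single bond leads to C7, a methylene carbon with two hydrogens. C7 is attached to C1, and C1 and C4 share a triple bond. C1 carries no hydrogen, and C4, at the end of the alkyne, carries one. Beyond its hydrogens, the chain has one substituent: a difluoromethyl group on C8. As drawn, that group and O5 stand cis across the double bond.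

Now take the changes one at a time. The two ends of the chain are joined: C8-C4 forms. In the middle of the chain, O5-C7 breaks. One bond forms and one breaks, and the other four bonds of the chain stay in place and change their order. C6-O5 rises to a double bond, and C8-C6 drops to a single bond. C7-C1 rises to a double bond. C1-C4, a triple bond in the reactant, is a double bond in the product.

What is new in the product is an aldehyde at C6 and O5 and an allene over C4, C1 and C7, with C7 as its methylene end. C8 now bears four different groups, its hydrogen, the difluoromethyl group, C6 and C4, and it is a stereocentre as drawn.

In this class one molecule passes through the saddle point; level, geometries and harmonic frequencies: B3LYP-D3(BJ)/def2-SVP; an ideal gas, 298.15 K, 1 atm; barriers count from the reactant at its lowest located minimum. From electronic to Gibbs free energy a barrier adds three changes: zero-point energy, thermal enthalpy, and entropy times minus the temperature. 26.6 kcal/mol in electronic energy, 27.1 kcal/mol in free energy: a correction of +0.5 kcal/mol. One molecule keeps its translation and nearly all its rotation: the entropy term alone comes to +2.6 kcal/mol. In the 177 reactions counted for this class the median correction is -0.6 kcal/mol, four in five from -1.4 kcal/mol to +0.5 kcal/mol; here it lies at the upper end of that range. Among these reactions a correction of -0.6 kcal/mol brought the electronic barrier to the one in free energy, within a margin of 1.1 kcal/mol, in at least four cases in five. What the median correction gives here, 26.0 kcal/mol, misses the computed 27.1 kcal/mol by 1.1 kcal/mol: inside the margin.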